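I start with what sits on the reacting atoms. The reaction as drawn is `[CH:4]#[N+:2][NH-:5].O=[N+]([O-])c1ccc([C:7]#[CH:6])cc1>>O=[N+]([O-])c1ccc(-[c:7]2[cH:4][n:2][nH:5][cH:6]2)cc1`. C4 carries one hydrogen and is triple-bonded to N2. N2 bears a formal plus charge and links to N5. N5 carries one hydrogen and a formal minus charge. In the other partner, C6 is the terminal alkyne carbon with its hydrogen. C7 holds the benzene ring, and the nitro group stands para to C7 on that ring. Two bonds must form: C4-C7 and N5-C6. The new ring holds five atoms: C4, N2, N5, C6 and C7.

As drawn, from left to right, this step is a 1,3-dipolar cycloaddition of a nitrile imine to an alkyne.

How high should the climb be? The forecaster reasoned that the nitrile imine was a small, highly energetic species. It expected the nitro group to lower the empty orbital of the triple bond. The forecaster thought the occupied orbital of the dipole should interact strongly with that empty orbital. It expected the orientation as drawn to be somewhat less favourable than the reverse one. For the reaction energy, the forecaster reasoned that the dipole and the triple bond would give way to two new bonds and an aromatic ring.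

Now I need energies. Barriers are counted from the separated molecules; unless something else is named they are given in electronic energy, in the gas phase, at ωB97M-V/def2-TZVP//B3LYP-D3(BJ)/def2-SVP. For the saddle point I get a barrier in electronic energy above the separated molecules at ωB97M-V/def2-TZVP//B3LYP-D3(BJ)/def2-SVP in the gas phase that comes to 8.7 kcal/mol. The blind forecast of 9.0 kcal/mol for the barrier in electronic energy above the separated molecules at ωB97M-V/def2-TZVP//B3LYP-D3(BJ)/def2-SVP in the gas phase came out 0.3 kcal/mol too high, which counts as a hit.

I commit to that, then ask about the zero. The two partners can also sit together as a complex. Starting from that complex, the calculation has a barrier in electronic energy above the complex of the two partners at ωB97M-V/def2-TZVP//B3LYP-D3(BJ)/def2-SVP in the gas phase that comes to 12.1 kcal/mol. I check the distance between the two zeros on the geometry's own method. There, counted from the complex of the two partners the barrier in electronic energy at B3LYP-D3(BJ)/def2-SVP in the gas phase is 4.7 kcal/mol higher than counted from the separated molecules. One caution: in a basis of this size each partner borrows the other's basis functions once the two are close, which lowers the complex and the transition state by a few kcal/mol against the separated molecules (basis-set superposition).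

Next I keep the geometries and change the method. On the geometries optimised at B3LYP-D3(BJ)/def2-SVP, the saddle point's and those of the minima on both sides, the barrier in electronic energy above the separated molecules in the gas phase comes to 5.9 kcal/mol at B3LYP-D3(BJ)/def2-SVP, 7.0 kcal/mol at M06-2X/6-31G(d), 10.0 kcal/mol at M06-2X/def2-TZVP, 6.6 kcal/mol at PBE0-D3(BJ)/def2-TZVP and 8.7 kcal/mol at ωB97M-V/def2-TZVP. I take the shifts one at a time. Going from B3LYP-D3(BJ)/def2-SVP to M06-2X/6-31G(d)//B3LYP-D3(BJ)/def2-SVP, in electronic energy in the gas phase, raises the barrier, counted from the separated molecules, by 1.1 kcal/mol. Then going from B3LYP-D3(BJ)/def2-SVP to M06-2X/def2-TZVP//B3LYP-D3(BJ)/def2-SVP, in electronic energy in the gas phase, raises the barrier, counted from the separated molecules, by 4.1 kcal/mol. The third one is this: going from B3LYP-D3(BJ)/def2-SVP to PBE0-D3(BJ)/def2-TZVP//B3LYP-D3(BJ)/def2-SVP, in electronic energy in the gas phase, moves the barrier, counted from the separated molecules, by 0.7 kcal/mol, which counts as about the same.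

Now I leave the gas phase. Four continuum treatments remain, and I go through them in turn. Going from the gas phase to a conductor-like polarizable continuum model of acetonitrile at B3LYP-D3(BJ)/def2-SVP, in electronic energy, raises the barrier, counted from the separated molecules, by 1.9 kcal/mol. Next, going from the gas phase to the SMD (solvation model based on density) continuum model of acetonitrile at B3LYP-D3(BJ)/def2-SVP, in electronic energy, raises the barrier, counted from the separated molecules, by 1.1 kcal/mol. Then going from the gas phase to a conductor-like polarizable continuum model of toluene at B3LYP-D3(BJ)/def2-SVP, in electronic energy, raises the barrier, counted from the separated molecules, by 1.1 kcal/mol. Finally, going from the gas phase to the SMD (solvation model based on density) continuum model of toluene at B3LYP-D3(BJ)/def2-SVP, in electronic energy, moves the barrier, counted from the separated molecules, by 0.4 kcal/mol, which counts as about the same.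

Where does the step lead? I go to the other end of the path.

The path ends with a -108.1 kcal/mol reaction energy in electronic energy between the minima at the two ends of the path at ωB97M-V/def2-TZVP//B3LYP-D3(BJ)/def2-SVP in the gas phase. I also note a -105.8 kcal/mol reaction energy in electronic energy between the minima at the two ends of the path at B3LYP-D3(BJ)/def2-SVP in the gas phase. The separated sides give a -111.5 kcal/mol reaction energy in electronic energy between the separate, relaxed molecules of the two sides at ωB97M-V/def2-TZVP//B3LYP-D3(BJ)/def2-SVP in the gas phase. The blind forecast of -74.0 kcal/mol for the reaction energy in electronic energy between the separate, relaxed molecules of the two sides at ωB97M-V/def2-TZVP//B3LYP-D3(BJ)/def2-SVP in the gas phase came out 37.5 kcal/mol too high.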